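The 3,5-difluorophenyl member: `C/[N:8]=[N+:3](\C)[N-:6]c1cc(F)cc(F)c1.C[C:9]#[CH:2]>>C[N:8]1[N:3](C)[N:6](c2cc(F)cc(F)c2)[C:9](C)=[CH:2]1`. The dimethylcarbamoyl member: `CN(C)C(=O)[N-:6]/[N+:3](C)=[N:8]/C.C[C:9]#[CH:2]>>CN(C)C(=O)[N:6]1[N:3](C)[N:8](C)[CH:2]=[C:9]1C`. The pair shown is made of two reactions of a single class: each time, from left to right as drawn, a 1,3-dipolar cycloaddition of an azimine to an alkyne.

The single change between the two reactions is the group on N6: a 3,5-difluorophenyl group in the 3,5-difluorophenyl member, a dimethylcarbamoyl group in the dimethylcarbamoyl member. The left-hand side of each reaction holds two molecules. One is the azimine, with the three-nitrogen chain N8, N3, N6; N8 is doubly bonded to N3, N3 bears the positive formal charge and N6 the negative one. The other is propyne, whose triple bond joins C2, the carbon with a hydrogen, to C9, the carbon with a methyl group. The right-hand side of each reaction holds one molecule, a five-membered ring of N8, N3, N6, C9 and C2 that carries no formal charges. Two bonds are new on this side: N8-C2 and N6-C9. The N8-N3 bond drops to a single bond, and C2-C9 is a double bond here in place of the triple bond. The changed group stands directly on N6, an atom whose bonds change, on both sides of each reaction. A ring carbon of the 3,5-difluorophenyl group is the atom bonded to N6, with both fluorines further off; in the dimethylcarbamoyl group it is the carbonyl carbon, with the dimethylamino nitrogen one atom further off. In each product, N6 is also bonded to C9.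

Neither the kind of energy nor the medium changes: each number is an electronic reaction energy in the gas phase; lower means more negative or less positive, and a lower member is named only where the two differ by more than 1.0 kcal/mol; at neither level is a structure relaxed again: reactants and products stand as optimised at B3LYP-D3(BJ)/def2-SVP; either member's reaction energy is a difference between the separate, relaxed molecules of the two sides: right-hand side less left-hand side. The 3,5-difluorophenyl member's reaction energy at B3LYP/def2-SVP amounts to -56.6 kcal/mol, the dimethylcarbamoyl member's to -49.7 kcal/mol: the 3,5-difluorophenyl member is lower in reaction energy by 6.9 kcal/mol. The 3,5-difluorophenyl member has a reaction energy of -64.4 kcal/mol at B3LYP-D3(BJ)/def2-SVP, the dimethylcarbamoyl member one of -58.4 kcal/mol, so that the 3,5-difluorophenyl member lies 6.0 kcal/mol lower. The dimethylcarbamoyl member's reaction energy less the 3,5-difluorophenyl member's equals the energy of an exchange on paper, in which the dimethylcarbamoyl member's reaction runs forwards and the 3,5-difluorophenyl member's backwards. From B3LYP/def2-SVP to B3LYP-D3(BJ)/def2-SVP, -7.8 kcal/mol is the shift of the 3,5-difluorophenyl member's reaction energy and -8.7 kcal/mol that of the dimethylcarbamoyl member's; the difference reads +6.9 kcal/mol at B3LYP/def2-SVP and +6.0 kcal/mol at B3LYP-D3(BJ)/def2-SVP and so changes by 0.9 kcal/mol. For 590 counted pairs from 390 reactions of the class, a pair's difference changes by a median of 0.5 kcal/mol, against 8.0 kcal/mol for a reaction energy alone, both as sizes; in eight pairs out of ten the change is 0.9 kcal/mol or less; of 477 pairs with a lower member at B3LYP/def2-SVP, that member is still the lower at B3LYP-D3(BJ)/def2-SVP in 439, the other one in none, and the call is too close in 38; this pair is one of the pairs counted for the class. If a further pair from the class is to be judged, the difference at B3LYP-D3(BJ)/def2-SVP can be put equal to the one at B3LYP/def2-SVP, a rule that is off by 0.9 kcal/mol or less eight times out of ten; in 439 of the 477 ranked pairs the lower member stays the same; a difference changes by 0.5 kcal/mol in the median, a reaction energy on its own shifts by 8.0 kcal/mol: at least twice as much; the accuracy of either level is not what these counts test. Held against that rule, this pair's difference changes by 0.9 kcal/mol, within the rule's 0.9 kcal/mol; and the 3,5-difluorophenyl member keeps the lower reaction energy from B3LYP/def2-SVP to B3LYP-D3(BJ)/def2-SVP.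

How often such an estimate holds was counted on some computed cases of the class; for further cases it may hold less often.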